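A: Take `N#Cc1ccc([C@H:5]([F:7])[CH2:3][SiH3:8])cc1>>N#Cc1ccc([CH:5]=[CH2:3])cc1.[F:7][SiH3:8]`. Si8-F7 has to form, Si8-C3 and C5-F7 have to break, and C3-C5 rises to a double bond.

B: Read it off for me. Which atom carries what on the left?

A: C5 carries the fluorine and the benzene ring with its cyano group. C3 is the methylene carbon that carries the silyl group. On the right stand the alkene and the fluorosilane.

B: So the fluorine ends up on the silicon, and both leave the carbon chain in the same step.

A: Yes. The step drawn here, read from left to right, is a four-centre beta-elimination of a 2-substituted ethylsilane.

B: Where do the structures come from?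

A: The saddle point and the minima on both sides were optimised at B3LYP-D3(BJ)/def2-SVP. Every other level is a single point on those geometries.

B: Two questions, then. How high is the barrier at the level of the geometries, and how far does that number differ once the level changes?

A: Here the level is B3LYP-D3(BJ)/def2-SVP in the gas phase, energies are told in electronic energy and a barrier is measured from the reactant at its lowest located minimum, save where something else is named. The step carries a 33.0 kcal/mol barrier at B3LYP-D3(BJ)/def2-SVP in the gas phase, in electronic energy, above the reactant at its lowest located minimum. For the two sides the calculation has a reaction energy of -10.0 kcal/mol at B3LYP-D3(BJ)/def2-SVP in the gas phase, in electronic energy, between the separate, relaxed molecules of the two sides.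

B: Now the two other basis sets under the same functional. What does the first one give?

A: The saddle point comes out with a 31.2 kcal/mol barrier at B3LYP-D3(BJ)/6-31G(d)//B3LYP-D3(BJ)/def2-SVP in the gas phase, in electronic energy, above the reactant at its lowest located minimum. The two sides come with a reaction energy of -11.7 kcal/mol at B3LYP-D3(BJ)/6-31G(d)//B3LYP-D3(BJ)/def2-SVP in the gas phase, in electronic energy, between the separate, relaxed molecules of the two sides. In electronic energy in the gas phase, the change from B3LYP-D3(BJ)/def2-SVP to B3LYP-D3(BJ)/6-31G(d)//B3LYP-D3(BJ)/def2-SVP lowers the barrier, counted from the reactant at its lowest located minimum, by 1.8 kcal/mol.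

B: And the second basis set?

A: That single point carries a 29.0 kcal/mol barrier at B3LYP-D3(BJ)/def2-TZVP//B3LYP-D3(BJ)/def2-SVP in the gas phase, in electronic energy, above the reactant at its lowest located minimum. The two sides come with a reaction energy of -18.6 kcal/mol at B3LYP-D3(BJ)/def2-TZVP//B3LYP-D3(BJ)/def2-SVP in the gas phase, in electronic energy, between the separate, relaxed molecules of the two sides. In electronic energy in the gas phase, the change from B3LYP-D3(BJ)/def2-SVP to B3LYP-D3(BJ)/def2-TZVP//B3LYP-D3(BJ)/def2-SVP lowers the barrier, counted from the reactant at its lowest located minimum, by 4.0 kcal/mol.

B: Three levels remain, each with a functional of its own. Take the one that keeps the basis set of the geometries.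

A: It gives a 35.4 kcal/mol barrier at PBE0-D3(BJ)/def2-SVP//B3LYP-D3(BJ)/def2-SVP in the gas phase, in electronic energy, above the reactant at its lowest located minimum. For the two sides it has a reaction energy of -4.3 kcal/mol at PBE0-D3(BJ)/def2-SVP//B3LYP-D3(BJ)/def2-SVP in the gas phase, in electronic energy, between the separate, relaxed molecules of the two sides. In electronic energy in the gas phase, the change from B3LYP-D3(BJ)/def2-SVP to PBE0-D3(BJ)/def2-SVP//B3LYP-D3(BJ)/def2-SVP raises the barrier, counted from the reactant at its lowest located minimum, by 2.4 kcal/mol.

B: The last two share one basis set. What does the first of them give?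

A: The saddle point comes out with a 35.3 kcal/mol barrier at M06-2X/def2-TZVP//B3LYP-D3(BJ)/def2-SVP in the gas phase, in electronic energy, above the reactant at its lowest located minimum. The two sides come with a reaction energy of -16.6 kcal/mol at M06-2X/def2-TZVP//B3LYP-D3(BJ)/def2-SVP in the gas phase, in electronic energy, between the separate, relaxed molecules of the two sides. In electronic energy in the gas phase, the change from B3LYP-D3(BJ)/def2-SVP to M06-2X/def2-TZVP//B3LYP-D3(BJ)/def2-SVP raises the barrier, counted from the reactant at its lowest located minimum, by 2.3 kcal/mol.

B: And the final level?

A: Its single point carries a 31.8 kcal/mol barrier at ωB97M-V/def2-TZVP//B3LYP-D3(BJ)/def2-SVP in the gas phase, in electronic energy, above the reactant at its lowest located minimum. For the two sides it has a reaction energy of -14.5 kcal/mol at ωB97M-V/def2-TZVP//B3LYP-D3(BJ)/def2-SVP in the gas phase, in electronic energy, between the separate, relaxed molecules of the two sides. In electronic energy in the gas phase, the change from B3LYP-D3(BJ)/def2-SVP to ωB97M-V/def2-TZVP//B3LYP-D3(BJ)/def2-SVP lowers the barrier, counted from the reactant at its lowest located minimum, by 1.2 kcal/mol.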